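What number should I quote as the barrier of this step, when one saddle point seems to carry so many?

Look first at the reaction as drawn: `N#CC[N:6]=[N+:3]=[N-:1].CCO[CH:4]=[C:7](C)C>>CCO[C@@H:4]1[N:6](CC#N)[N:3]=[N:1][C:7]1(C)C`. The azide `N#CC[N:6]=[N+:3]=[N-:1]` carries a cyanomethyl group on N6, and N1 is its terminal nitrogen. In the alkene `CCO[CH:4]=[C:7](C)C`, C4 bears an ethoxy group and C7 bears two methyl groups. Two bonds form, N6-C4 and N1-C7, and C4-C7 and N3-N6 each drop to a single bond. The product `CCO[C@@H]1N(CC#N)N=NC1(C)C` holds a five-membered ring.

As drawn, from left to right, this step is a 1,3-dipolar cycloaddition of an azide to an alkene.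

The forecaster reasoned that the ethoxy oxygen would push electron density onto C7. It expected C7 to reach for N1 and C4 to pair with N6. That matched polarity should ease the barrier, while the two methyl groups on C7 should add a cost. The forecaster expected a strongly downhill step, with two pi bonds traded for two sigma bonds. It also expected the oxygen's lost stabilization and the quaternary ring carbon to eat into that gain.

Now we need a common footing. Unless something else is named, an energy here is an electronic energy at ωB97M-V/def2-TZVP on geometries from B3LYP-D3(BJ)/def2-SVP in the gas phase and a barrier is counted from the separated molecules.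

On that footing the saddle point has a barrier that comes to 15.9 kcal/mol in electronic energy above the separated molecules at ωB97M-V/def2-TZVP//B3LYP-D3(BJ)/def2-SVP in the gas phase. The blind forecast of 17.0 kcal/mol for the barrier in electronic energy above the separated molecules at ωB97M-V/def2-TZVP//B3LYP-D3(BJ)/def2-SVP in the gas phase proved 1.1 kcal/mol too high, which counts as a hit.

Now walk through the kinds of energy. The first stop is a barrier that comes to 17.0 kcal/mol in electronic energy with zero-point energy above the separated molecules at ωB97M-V/def2-TZVP//B3LYP-D3(BJ)/def2-SVP in the gas phase. Next stands a barrier that comes to 16.4 kcal/mol in enthalpy above the separated molecules at ωB97M-V/def2-TZVP//B3LYP-D3(BJ)/def2-SVP in the gas phase.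

The free energy of activation is the gap in free energy between the saddle point and its starting molecules, the quantity tied to the rate of the step.

For this step the calculation gives a barrier that comes to 30.5 kcal/mol in free energy (harmonic, 1 atm) above the separated molecules at ωB97M-V/def2-TZVP//B3LYP-D3(BJ)/def2-SVP in the gas phase. The treatment of the low modes brings a barrier that comes to 30.9 kcal/mol in free energy (low modes after Grimme, 1 atm) above the separated molecules at ωB97M-V/def2-TZVP//B3LYP-D3(BJ)/def2-SVP in the gas phase. The standard state comes next, with a barrier that comes to 28.6 kcal/mol in free energy (harmonic, 1 M) above the separated molecules at ωB97M-V/def2-TZVP//B3LYP-D3(BJ)/def2-SVP in the gas phase. Both choices at once bring a barrier that comes to 29.0 kcal/mol in free energy (low modes after Grimme, 1 M) above the separated molecules at ωB97M-V/def2-TZVP//B3LYP-D3(BJ)/def2-SVP in the gas phase.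

Then the method changes: keeping the structures of the saddle point and of the minima on both sides as B3LYP-D3(BJ)/def2-SVP gave them, the barrier in electronic energy above the separated molecules in the gas phase is 9.1 kcal/mol at B3LYP-D3(BJ)/def2-SVP, 13.3 kcal/mol at B3LYP-D3(BJ)/def2-TZVP, 9.4 kcal/mol at PBE0-D3(BJ)/def2-SVP, 13.0 kcal/mol at PBE0-D3(BJ)/def2-TZVP and 15.9 kcal/mol at ωB97M-V/def2-TZVP. One comparison keeps the functional: from B3LYP-D3(BJ)/def2-SVP to B3LYP-D3(BJ)/def2-TZVP//B3LYP-D3(BJ)/def2-SVP the barrier, counted from the separated molecules, rises by 4.2 kcal/mol; both barriers are in electronic energy in the gas phase. Another changes the functional: from B3LYP-D3(BJ)/def2-SVP to PBE0-D3(BJ)/def2-SVP//B3LYP-D3(BJ)/def2-SVP the barrier, counted from the separated molecules, moves by 0.3 kcal/mol: the two values count as about the same; both barriers are in electronic energy in the gas phase. A third changes functional and basis set: from B3LYP-D3(BJ)/def2-SVP to PBE0-D3(BJ)/def2-TZVP//B3LYP-D3(BJ)/def2-SVP the barrier, counted from the separated molecules, rises by 3.9 kcal/mol; both barriers are in electronic energy in the gas phase.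

Solvent enters at the end: the barrier, counted from the separated molecules, rises by 2.6 kcal/mol on the way from the gas phase into a conductor-like polarizable continuum model of acetonitrile, at B3LYP-D3(BJ)/def2-SVP, in electronic energy. The treatment then changes: the barrier, counted from the separated molecules, moves by 0.8 kcal/mol on the way from the gas phase into the SMD (solvation model based on density) continuum model of acetonitrile, at B3LYP-D3(BJ)/def2-SVP, in electronic energy: the two values count as about the same. A second solvent comes next: the barrier, counted from the separated molecules, rises by 1.4 kcal/mol on the way from the gas phase into a conductor-like polarizable continuum model of toluene, at B3LYP-D3(BJ)/def2-SVP, in electronic energy. Once more the treatment changes: the barrier, counted from the separated molecules, moves by 0.3 kcal/mol on the way from the gas phase into the SMD (solvation model based on density) continuum model of toluene, at B3LYP-D3(BJ)/def2-SVP, in electronic energy: the two values count as about the same.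

Where does the step lead? The path has a reaction energy that comes to -23.5 kcal/mol in electronic energy between the minima at the two ends of the path at B3LYP-D3(BJ)/def2-SVP in the gas phase. It also has a reaction energy that comes to -30.2 kcal/mol in electronic energy between the minima at the two ends of the path at ωB97M-V/def2-TZVP//B3LYP-D3(BJ)/def2-SVP in the gas phase. The step has a reaction energy that comes to -37.9 kcal/mol in electronic energy between the separate, relaxed molecules of the two sides at ωB97M-V/def2-TZVP//B3LYP-D3(BJ)/def2-SVP in the gas phase. The blind forecast of -28.0 kcal/mol for the reaction energy in electronic energy between the separate, relaxed molecules of the two sides at ωB97M-V/def2-TZVP//B3LYP-D3(BJ)/def2-SVP in the gas phase proved 9.9 kcal/mol too high.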